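The bonds to be made and broken can be read from the labels of the reaction as drawn, `CC(=O)/[CH:8]=[N+:6](/C)[O-:2].C[C:9](C)=[CH:1]C(F)(F)F>>CC(=O)[C@@H:8]1[N:6](C)[O:2][C@@H:1](C(F)(F)F)[C:9]1(C)C`. Two bonds have to form: C8-C9 and O2-C1. C8-N6 drops to a single bond, and C9-C1 drops to a single bond. N6-O2 is drawn as a single bond on both sides. N6 carries a formal positive charge and O2 a formal negative one on the left, and both are neutral on the right. C8 bears a hydrogen and the acetyl group, N6 bears a methyl group, C9 bears two methyl groups, and C1 bears a hydrogen and the trifluoromethyl group. Once C8 is bonded to C9 and O2 to C1, a ring of five atoms is closed through C8, N6, O2, C1 and C9.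

The step drawn here, read from left to right, is a 1,3-dipolar cycloaddition of a nitrone to an alkene.

The saddle point discussed here is endo, with trifluoromethyl as the reference group, and s-trans at the carbonyl group on C8; at this saddle point the reacting atoms form a ring of five atoms. It was optimised at B3LYP-D3(BJ)/def2-SVP, as were the minima on both sides, and every other level is a single point on those geometries. How high is the barrier at the level of the geometry? What does each of the other four levels give? And how far does each of them stand from the geometry's own level?

Here the level is B3LYP-D3(BJ)/def2-SVP in the gas phase, energies are told in electronic energy and a barrier is measured from the separated molecules, save where something else is named. The calculation places the saddle point at a barrier that comes to 11.6 kcal/mol in electronic energy above the separated molecules at B3LYP-D3(BJ)/def2-SVP in the gas phase. The single point that keeps the basis set of the optimisation brings a barrier that comes to 23.6 kcal/mol in electronic energy above the separated molecules at B3LYP/def2-SVP//B3LYP-D3(BJ)/def2-SVP in the gas phase. Next in line, with another basis set, stands a barrier that comes to 24.0 kcal/mol in electronic energy above the separated molecules at B3LYP/6-31G(d)//B3LYP-D3(BJ)/def2-SVP in the gas phase. A second functional, on a basis set of its own, yields a barrier that comes to 18.9 kcal/mol in electronic energy above the separated molecules at M06-2X/def2-TZVP//B3LYP-D3(BJ)/def2-SVP in the gas phase. The list closes with a third functional and a barrier that comes to 17.8 kcal/mol in electronic energy above the separated molecules at ωB97X-D/6-311+G(d,p)//B3LYP-D3(BJ)/def2-SVP in the gas phase.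

What of the two ends of the step, the separated reactants and the separated product? Taken in the same order of levels, the series opens with a -25.3 kcal/mol reaction energy in electronic energy between the separate, relaxed molecules of the two sides at B3LYP-D3(BJ)/def2-SVP in the gas phase. The second entry is a -14.3 kcal/mol reaction energy in electronic energy between the separate, relaxed molecules of the two sides at B3LYP/def2-SVP//B3LYP-D3(BJ)/def2-SVP in the gas phase. The third entry is a -15.1 kcal/mol reaction energy in electronic energy between the separate, relaxed molecules of the two sides at B3LYP/6-31G(d)//B3LYP-D3(BJ)/def2-SVP in the gas phase. Then comes a -28.5 kcal/mol reaction energy in electronic energy between the separate, relaxed molecules of the two sides at M06-2X/def2-TZVP//B3LYP-D3(BJ)/def2-SVP in the gas phase. The series ends with a -27.5 kcal/mol reaction energy in electronic energy between the separate, relaxed molecules of the two sides at ωB97X-D/6-311+G(d,p)//B3LYP-D3(BJ)/def2-SVP in the gas phase.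

Now the barrier again, each single point set against the level of the optimisation, in the order used so far. For the entry that keeps the basis set, going from B3LYP-D3(BJ)/def2-SVP to B3LYP/def2-SVP//B3LYP-D3(BJ)/def2-SVP, in electronic energy in the gas phase, raises the barrier, counted from the separated molecules, by 12.0 kcal/mol. With the other basis set in its place, going from B3LYP-D3(BJ)/def2-SVP to B3LYP/6-31G(d)//B3LYP-D3(BJ)/def2-SVP, in electronic energy in the gas phase, raises the barrier, counted from the separated molecules, by 12.4 kcal/mol (this shift includes the effect of dropping the dispersion correction). For the second functional, going from B3LYP-D3(BJ)/def2-SVP to M06-2X/def2-TZVP//B3LYP-D3(BJ)/def2-SVP, in electronic energy in the gas phase, raises the barrier, counted from the separated molecules, by 7.3 kcal/mol. For the third, going from B3LYP-D3(BJ)/def2-SVP to ωB97X-D/6-311+G(d,p)//B3LYP-D3(BJ)/def2-SVP, in electronic energy in the gas phase, raises the barrier, counted from the separated molecules, by 6.2 kcal/mol.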